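`[N-:3]=[N+:9]=[O:5].COC(=O)O[CH:6]=[CH2:2]>>COC(=O)O[C@@H:6]1[O:5][N:9]=[N:3][CH2:2]1`

`[N-:3]=[N+:9]=[O:5].CC(C)(C)[CH:6]=[CH2:2]>>CC(C)(C)[C@H:6]1[O:5][N:9]=[N:3][CH2:2]1`

The two reactions shown share their class: either one, taken from left to right as drawn, is a 1,3-dipolar cycloaddition of nitrous oxide to an alkene.

One group separates the two structures: C6 of the alkene carries a methoxycarbonyloxy group in the methoxycarbonyloxy member and a tert-butyl group in the tert-butyl member. The methoxycarbonyloxy group is bound to C6 through an oxygen atom, the tert-butyl group through a carbon atom bearing three methyl groups. On the left-hand side of each reaction stand two separate molecules: nitrous oxide, a chain running N3, N9, O5, and the alkene, with its double bond between C6 and C2. On the right-hand side stands one molecule, built around a ring of five atoms: C6, O5, N9, N3 and C2. The bond changes are the same in both members. O5-C6 forms, and N3-C2 forms. C6-C2 drops to a single bond, and O5-N9 drops to a single bond. The changed group sits directly on C6, an atom whose bonds change, on both sides of the arrow. On the right-hand side, C6 is a ring carbon bound to O5 and C2, and the group hangs off the ring there.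

One definition serves both members: right-hand side less left-hand side, taken between the separate, relaxed molecules of the two sides; reactants and products keep the structures optimised at B3LYP-D3(BJ)/def2-SVP, at whichever level their energy is computed; the reaction energies compared are electronic ones, for the gas phase; which member has the lower, that is the more negative, reaction energy is said only for differences above 1.0 kcal/mol.

Taken at M06-2X/def2-TZVP, the reaction energy is -14.0 kcal/mol in the methoxycarbonyloxy member's case and -12.9 kcal/mol in the tert-butyl member's, so that the methoxycarbonyloxy member lies 1.1 kcal/mol lower.

At ωB97M-V/def2-TZVP the methoxycarbonyloxy member shows a reaction energy of -16.3 kcal/mol, the tert-butyl member one of -14.7 kcal/mol; the methoxycarbonyloxy member's reaction energy is the lower of the two, by 1.6 kcal/mol.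

On paper, the tert-butyl member's reaction forwards and the methoxycarbonyloxy member's backwards add up to an exchange, whose energy is the tert-butyl member's reaction energy less the methoxycarbonyloxy member's.

As the level changes, the methoxycarbonyloxy member's reaction energy shifts by -2.3 kcal/mol, the tert-butyl member's by -1.8 kcal/mol; that takes the difference from +1.1 kcal/mol to +1.6 kcal/mol: a change of 0.5 kcal/mol.

Within the class (245 counted pairs from 216 reactions), the median sizes are 2.2 kcal/mol for the shift of a reaction energy and 0.2 kcal/mol for the change of a difference; in eight pairs out of ten the change stays at 0.5 kcal/mol or less; of 173 pairs with a lower member at M06-2X/def2-TZVP, that member is still the lower at ωB97M-V/def2-TZVP in 167, the other one in none, and the call is too close in 6; this pair is one of the pairs counted for the class.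

In the case of one more pair from this class, estimate the difference at ωB97M-V/def2-TZVP by the one at M06-2X/def2-TZVP; eight times out of ten the two lie within 0.5 kcal/mol; the lower member stays the lower in 167 of 173 pairs that can be ranked; for a single reaction energy the median shift is 2.2 kcal/mol: at least twice a difference's 0.2 kcal/mol; the counts compare one setting with the other and give no verdict on either level.

This pair: a change of 0.5 kcal/mol in the difference, within the 0.5 kcal/mol that covers eight pairs in ten; and the methoxycarbonyloxy member keeps the lower reaction energy from M06-2X/def2-TZVP to ωB97M-V/def2-TZVP.

How often such an estimate holds was counted on some computed cases of the class; for further cases it may hold less often.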